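`C[Si](C)(C)Cc1cc[c:9]([N+:3]#[C-:8])cc1`

A: C9-C8 has to form and C9-N3 has to break. In `[C-:8]#[N+:3][c:9]1ccc(C[Si](C)(C)C)cc1` the ring carbon C9 carries N3, with a formal plus charge on N3 and a formal minus charge on C8. In `C[Si](C)(C)Cc1cc[c:9]([C:8]#[N:3])cc1` the same ring carbon carries C8, N3 stands at the end of the chain, and neither atom has a formal charge.

B: And the rest of the molecule?

A: The trimethylsilylmethyl group stands on the ring carbon opposite C9, and no bond of it changes. As drawn, from left to right, this step is a rearrangement of an isocyanide to a nitrile.

B: Where was the saddle point located?

A: The saddle point and the minima on both sides were optimised at B3LYP-D3(BJ)/def2-SVP, in gas phase. Every other level here is a single point on those geometries.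

B: Then three questions stay open. What does going to each other level do to the barrier of this one step? How high is that barrier at each level? What is the reaction energy at each?

A: Take them in that order. What follows is electronic energy at B3LYP-D3(BJ)/def2-SVP in the gas phase wherever nothing else is named, with each barrier counted from the reactant at its lowest located minimum.

B: Begin with the two levels that keep the functional of the geometry and change its basis set.

A: In electronic energy in the gas phase, the change from B3LYP-D3(BJ)/def2-SVP to B3LYP-D3(BJ)/6-31G(d)//B3LYP-D3(BJ)/def2-SVP lowers the barrier, counted from the reactant at its lowest located minimum, by 3.2 kcal/mol. With the second basis set, in electronic energy in the gas phase, the change from B3LYP-D3(BJ)/def2-SVP to B3LYP-D3(BJ)/def2-TZVP//B3LYP-D3(BJ)/def2-SVP lowers the barrier, counted from the reactant at its lowest located minimum, by 2.8 kcal/mol.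

B: And the levels with another functional?

A: Two of them share one functional, and for the first of the pair, in electronic energy in the gas phase, the change from B3LYP-D3(BJ)/def2-SVP to M06-2X/6-311+G(d,p)//B3LYP-D3(BJ)/def2-SVP lowers the barrier, counted from the reactant at its lowest located minimum, by 4.5 kcal/mol. For its partner, in electronic energy in the gas phase, the change from B3LYP-D3(BJ)/def2-SVP to M06-2X/def2-TZVP//B3LYP-D3(BJ)/def2-SVP lowers the barrier, counted from the reactant at its lowest located minimum, by 3.8 kcal/mol.

B: One level remains.

A: For that one, in electronic energy in the gas phase, the change from B3LYP-D3(BJ)/def2-SVP to PBE0-D3(BJ)/def2-SVP//B3LYP-D3(BJ)/def2-SVP moves the barrier, counted from the reactant at its lowest located minimum, by 0.9 kcal/mol, which counts as about the same.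

B: Those are the shifts. How high is the barrier itself, level by level, in the same order?

A: With the saddle point and the minima on both sides kept as optimised at B3LYP-D3(BJ)/def2-SVP, the barrier in electronic energy above the reactant at its lowest located minimum in the gas phase comes to 41.8 kcal/mol at B3LYP-D3(BJ)/def2-SVP, 38.6 kcal/mol at B3LYP-D3(BJ)/6-31G(d), 39.0 kcal/mol at B3LYP-D3(BJ)/def2-TZVP, 37.3 kcal/mol at M06-2X/6-311+G(d,p), 38.0 kcal/mol at M06-2X/def2-TZVP and 40.9 kcal/mol at PBE0-D3(BJ)/def2-SVP.

B: Now the reaction energies, starting from the level of the geometry.

A: The step from `[C-]#[N+]c1ccc(C[Si](C)(C)C)cc1` to `C[Si](C)(C)Cc1ccc(C#N)cc1` has a reaction energy in electronic energy between the separate, relaxed molecules of the two sides at B3LYP-D3(BJ)/def2-SVP in the gas phase that comes to -19.7 kcal/mol. The first of the single points gives a reaction energy in electronic energy between the separate, relaxed molecules of the two sides at B3LYP-D3(BJ)/6-31G(d)//B3LYP-D3(BJ)/def2-SVP in the gas phase that comes to -21.9 kcal/mol. The next gives a reaction energy in electronic energy between the separate, relaxed molecules of the two sides at B3LYP-D3(BJ)/def2-TZVP//B3LYP-D3(BJ)/def2-SVP in the gas phase that comes to -21.4 kcal/mol.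

B: And the remaining three?

A: The pair with the second functional opens with a reaction energy in electronic energy between the separate, relaxed molecules of the two sides at M06-2X/6-311+G(d,p)//B3LYP-D3(BJ)/def2-SVP in the gas phase that comes to -20.2 kcal/mol. Its partner gives a reaction energy in electronic energy between the separate, relaxed molecules of the two sides at M06-2X/def2-TZVP//B3LYP-D3(BJ)/def2-SVP in the gas phase that comes to -19.8 kcal/mol. The last level gives a reaction energy in electronic energy between the separate, relaxed molecules of the two sides at PBE0-D3(BJ)/def2-SVP//B3LYP-D3(BJ)/def2-SVP in the gas phase that comes to -20.3 kcal/mol.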